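Follow the reaction `C/[CH:9]=[N+:5](/C)[O-:8].FC(F)[C:7]#[CH:3]>>C[C@@H:9]1[N:5](C)[O:8][C:7](C(F)F)=[CH:3]1` from the reactant end to the product end, and state where its transition state lies and how high its barrier stands.

Answer. Start with the groups on the reacting atoms. On the left, C9 carries a methyl group and one hydrogen and is double-bonded to N5. N5 carries a second methyl group and the formal positive charge, and O8, bonded to N5, carries the formal negative charge. In the other molecule, C3 is the terminal carbon with one hydrogen, and C7, joined to C3 by a triple bond, carries the difluoromethyl group.

The step drawn here, read from left to right, is a 1,3-dipolar cycloaddition of a nitrone to an alkyne.

On the right, C9 is bonded to C3 and O8 is bonded to C7, so two bonds form: C9-C3 and O8-C7. The drawn product holds a five-membered ring. C9-N5 drops to a single bond. C3-C7 is drawn as a triple bond on the left and as a double bond on the right. N5 and O8 are still bonded to each other, and neither carries a formal charge on the right. C9 now holds its methyl group, its hydrogen, N5 and C3. The difluoromethyl group stands on C7, next to O8 in the ring.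

For the numbers, the level here is B3LYP-D3(BJ)/def2-SVP in the gas phase and the kind of energy electronic energy, save where another is named; a barrier is measured from the complex of the two partners. Bond orders are Wiberg bond orders in the IAO basis.

The atoms to watch along the path are C9, C3, O8 and C7. In the calculation, the point at 1% of the stretch of the path in which the bonds change has an electronic energy at B3LYP-D3(BJ)/def2-SVP in the gas phase of 6.4 kcal/mol above the complex of the two partners, with 2.72 Å for C9-C3 (bond order 0.05), 2.51 Å for O8-C7 (0.06).

Where does the transition state lie? 41% of the stretch of the path in which the bonds change lies before the transition state. In bond order, the two forming bonds have made 31% of their change in bond order at the transition state, on average: by that measure (under 40% early, over 60% late) it is early; where it lies on the way, in per cent of the stretch, is another measure.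

How high is that transition state? The climb comes out as a 15.3 kcal/mol barrier in electronic energy above the complex of the two partners at B3LYP-D3(BJ)/def2-SVP in the gas phase. Beside it stands a 17.1 kcal/mol barrier in electronic energy above the complex of the two partners at ωB97M-V/def2-TZVP//B3LYP-D3(BJ)/def2-SVP in the gas phase.

Along the path the bonds change in one stage. Looking again at C9-C3 and O8-C7, the point at 51% of the stretch of the path in which the bonds change has an electronic energy at B3LYP-D3(BJ)/def2-SVP in the gas phase of 13.7 kcal/mol above the complex of the two partners, with 2.06 Å for C9-C3 (bond order 0.49), 2.02 Å for O8-C7 (0.42).

The point at 51% of that stretch is not the path's end: its energy stands 55.6 kcal/mol above the minimum at the product end of the path. The step as a whole has a reaction energy of -41.9 kcal/mol in electronic energy between the minima at the two ends of the path at B3LYP-D3(BJ)/def2-SVP in the gas phase.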